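Two bonds have to change in `[H]/N=C(/C)[C:5](=O)[C:9]#[N:1]>>[H]/N=C(/C)[C:5](=O)[N+:1]#[C-:9]`: C5-N1 forms and C5-C9 breaks. The class of this step gathers steps that start from one molecule, drawn from two public data sets and recomputed alike, in each of which, as here, a carbon-nitrogen bond forms and a carbon-carbon bond breaks. Of a structure only the changing bonds, and which of them have an atom in common, decide on membership; 10 non-hydrogen atoms is the largest member's size.

The starting material, `[H]/N=C(/C)[C:5](=O)[C:9]#[N:1]`, is an acyl cyanide: C5 is a carbonyl carbon, and it carries the cyano group through C9, with C9 triple-bonded to N1. The other substituent on C5 is an imine carbon, which bears a methyl group and a doubly bonded nitrogen with one hydrogen on it. C5 has three neighbours in the starting material: the carbonyl oxygen, that imine carbon and C9. C9 has two, C5 and N1, and N1 is the end atom of the chain, bonded to C9 alone. In the drawn starting material no atom carries a formal charge. At the saddle point the reacting atoms C5, C9 and N1 form a ring of three atoms. The product, `[H]/N=C(/C)[C:5](=O)[N+:1]#[C-:9]`, is the acyl isocyanide: N1 now bears C5 and a formal positive charge, and C9, bonded to N1 alone, is a terminal carbon with a formal negative charge.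

On geometries from B3LYP-D3(BJ)/def2-SVP throughout: electronic energies in the gas phase, with barriers from the minimum at the reactant end of the path. -0.7 kcal/mol: by so much this step's barrier moves from M06-2X/def2-TZVP, 42.2 kcal/mol, to ωB97M-V/def2-TZVP, 41.5 kcal/mol. The class's own record, 297 steps computed alike: a median move of -0.6 kcal/mol, eight of ten from -1.4 kcal/mol to +2.3 kcal/mol: this step lies inside that span. The class's median move, -0.6 kcal/mol, is smaller than the allowance, so it is the allowance that counts; take the barrier at M06-2X/def2-TZVP of a next step computed alike and add the median of its class; the barrier at ωB97M-V/def2-TZVP should lie within 2.9 kcal/mol of that: of the steps counted, eight of ten or more bear that out. Two distances for this step: 0.7 kcal/mol between its barriers at M06-2X/def2-TZVP and at ωB97M-V/def2-TZVP as they stand, 0.1 kcal/mol once the median is added (41.6 kcal/mol): the latter is within the allowance. The 297 steps counted include this step.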